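`C[N+:7](=[CH2:4])[CH-:6]/[C:3](C)=[C:10](/Cl)[CH3:8]`

The bond to be made, H8-C4, and the bond to be broken, H8-C8, can both be read from the drawn reaction, `C[N+:7](=[CH2:4])[CH-:6]/[C:3](C)=[C:10](/Cl)[CH3:8]>>C[N:7]([CH3:4])/[CH:6]=[C:3](/C)[C:10](Cl)=[CH2:8]`. The step drawn here, read from left to right, is a [1,6] shift of hydrogen from a methyl group, cis to the dipole on the far carbon of the vinyl group, to the methylene end of a vinyl azomethine ylide, giving an N-methyl-1-aminodiene. C8 is the methyl carbon on C10, and C10 also carries the chlorine atom. C10 is double-bonded to C3, which bears a second methyl group and is joined to C6, the formally negative carbon. C6 is bonded to N7, the formally positive nitrogen, which bears a methyl group of its own and is double-bonded to C4, the methylene end. In the product, C8-C10 rises to a double bond and C3-C6 rises to a double bond; C10-C3 drops to a single bond and N7-C4 drops to a single bond. How long are H8-C8 and H8-C4 at the saddle point? The optimised structure has lengths of 1.51 Å for H8-C4 and 1.28 Å for H8-C8 at the transition state. The two ends of the path supply the reference values: an H8-C8 distance of 1.12 Å at the reactant end of the path and an H8-C4 distance of 1.11 Å at the product end of the path. For the next question, by bond order is meant the Wiberg bond order in the IAO basis, by charge the IAO charge, at B3LYP-D3(BJ)/def2-SVP. How far has each bond come? The saddle point carries H8-C4 with a bond order of 0.36 at the transition state and H8-C8 with a bond order of 0.58. H8-C4 has covered 34% of the way to its product bond order, and H8-C8 has covered 36% of the way to its product bond order. At the transition state, H8-C8 and H8-C4 are about equally far along, with a synchronicity of 0.98 at the transition state. Along the chain, the same structure has C8-C10 with a bond order of 1.27 at the transition state and C3-C6 with a bond order of 1.37. The two bonds that lose their double-bond character in the drawing stand at C10-C3 with a bond order of 1.43 and N7-C4 with a bond order of 1.23. What charge does the migrating hydrogen carry on its way? The reactant has 0.13 e on H8 at the reactant end of the path, and the saddle point has 0.14 e on H8 at the transition state. Where between reactant and product does the saddle point lie? This is an early transition state, and along the path the bonds change in one stage. How high is the barrier? For the energies, energies are given in free energy (harmonic, 1 atm) at ωB97M-V/def2-TZVP//B3LYP-D3(BJ)/def2-SVP in the gas phase and a barrier is counted from the minimum at the reactant end of the path, unless something else is named. In the calculation, one set of structures, the saddle point and the minima on both sides as optimised at B3LYP-D3(BJ)/def2-SVP, gives a barrier in free energy (harmonic, 1 atm) above the minimum at the reactant end of the path in the gas phase of 3.0 kcal/mol at B3LYP-D3(BJ)/def2-SVP, 2.9 kcal/mol at B3LYP-D3(BJ)/6-31G(d), 5.6 kcal/mol at M06-2X/6-311+G(d,p), 4.8 kcal/mol at ωB97X-D/6-311+G(d,p) and 6.2 kcal/mol at ωB97M-V/def2-TZVP. What does a polar continuum do to this barrier? The calculation finds that the barrier, counted from the reactant at its lowest located minimum, moves by 0.0 kcal/mol on the way from the gas phase into the SMD (solvation model based on density) continuum model of acetonitrile, at B3LYP-D3(BJ)/def2-SVP, in electronic energy: the two values count as about the same. Where does the step end? The path closes with a -24.0 kcal/mol reaction energy in free energy (harmonic, 1 atm) between the minima at the two ends of the path at ωB97M-V/def2-TZVP//B3LYP-D3(BJ)/def2-SVP in the gas phase.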